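On seeing `C[S@:8]([CH2:5][CH3:2])=[N:7]S(=O)(=O)c1ccc(Cl)cc1>>[CH2:2]=[CH2:5].C[S:8][NH:7]S(=O)(=O)c1ccc(Cl)cc1`, the forecaster pictured one cyclic step in which the nitrogen lone pair would take H2 from C2 while C5-S8 would break. As drawn, from left to right, this step is a syn elimination of a sulfilimine over five centres, the nitrogen taking the beta hydrogen, giving an alkene and a sulfenamide. As drawn, S8 bears a methyl group, the ethyl group through C5 and the doubly bonded N7, and N7 bears the para-chlorophenylsulfonyl group. H2 is bonded to C2, the terminal carbon of the ethyl group. Going to the products, H2-N7 forms, H2-C2 and C5-S8 break, and C2-C5 rises to a double bond in ethylene, while S8 keeps its methyl group and its bond to N7, which drops from a double to a single bond.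

The forecaster reasoned that the arylsulfonyl group would drain electron density from N7 and make it a weaker proton acceptor, and that this would raise the barrier. The para-chloro substituent was thought to push weakly in the same direction. With ethylene as the alkene and C5 a primary carbon, the barrier should stay toward the upper end for this class. The forecaster argued that the polarised sulfur-nitrogen bond with its ylide character would ease the proton transfer, and that a carbon-sulfur bond would be weaker than a carbon-carbon bond. The forecaster concluded that these opposing effects would settle on one definite barrier height. The forecaster expected a synchronous saddle point with a stretched C5-S8 and with H2 about midway between C2 and N7. The forecaster reasoned that bond breaking and bond making would be evenly balanced, so the transition state should lie centrally along the path.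

The energies come next. The level is ωB97M-V/def2-TZVP//B3LYP-D3(BJ)/def2-SVP in the gas phase and the energies are given in free energy (harmonic, 1 atm), unless something else is named; a barrier is counted from the reactant at its lowest located minimum. On the geometries optimised at B3LYP-D3(BJ)/def2-SVP, the saddle point's and those of the minima on both sides, the barrier in free energy (harmonic, 1 atm) above the reactant at its lowest located minimum in the gas phase comes to 19.6 kcal/mol at B3LYP-D3(BJ)/def2-SVP, 23.2 kcal/mol at B3LYP-D3(BJ)/6-31G(d), 27.2 kcal/mol at M06-2X/6-31G(d), 31.0 kcal/mol at ωB97X-D/def2-TZVP and 32.0 kcal/mol at ωB97M-V/def2-TZVP. The blind forecast of 30.0 kcal/mol for the barrier in free energy (harmonic, 1 atm) above the reactant at its lowest located minimum at ωB97M-V/def2-TZVP//B3LYP-D3(BJ)/def2-SVP in the gas phase came out 2.0 kcal/mol too low, which counts as a hit. For the step as a whole the calculation arrives at a reaction energy in free energy (harmonic, 1 atm) between the separate, relaxed molecules of the two sides at ωB97M-V/def2-TZVP//B3LYP-D3(BJ)/def2-SVP in the gas phase that comes to -7.0 kcal/mol. The medium is the next question. Going from the gas phase to the SMD (solvation model based on density) continuum model of toluene at B3LYP-D3(BJ)/def2-SVP, in electronic energy, raises the barrier, counted from the reactant at its lowest located minimum, by 1.9 kcal/mol. Going from the gas phase to the SMD (solvation model based on density) continuum model of acetonitrile at B3LYP-D3(BJ)/def2-SVP, in electronic energy, raises the barrier, counted from the reactant at its lowest located minimum, by 4.4 kcal/mol.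

Geometry now, starting with the bond to sulfur. In the reactant the structure has C5-S8 measuring 1.83 Å at the reactant end of the path, and the optimised saddle point has C5-S8 measuring 2.41 Å at the transition state. The forecast of 2.25 Å for C5-S8 came out 0.16 Å too short. The hydrogen on its way between C2 and N7 comes next. The reactant end supplies H2-C2 measuring 1.10 Å at the reactant end of the path. At the saddle point the computed structure shows H2-C2 measuring 1.28 Å at the transition state and H2-N7 measuring 1.43 Å. The forecast of 1.35 Å for H2-N7 came out 0.08 Å too short, which counts as a hit. The sulfenamide has H2-N7 measuring 1.02 Å at the product end of the path. Across C2-C5 the saddle point carries an angle H2-C2-C5-S8 of -5° at the transition state.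

The electrons are the next thing to follow. By bond order is meant the Wiberg bond order in the IAO basis, by charge the IAO charge, at B3LYP-D3(BJ)/def2-SVP. The saddle point shows H2-C2 with a bond order of 0.54 at the transition state, H2-N7 with a bond order of 0.35 and C5-S8 with a bond order of 0.45. The bond between the two carbons of the coming ethylene stands as C2-C5 with a bond order of 1.37. The bond order of C5-S8 at the transition state, 0.45, is smaller than that of H2-C2, 0.54. The sulfur atom goes with a charge of 0.87 e on S8 at the reactant end of the path and then a charge of 0.53 e on S8 at the transition state. The nitrogen atom has a charge of -0.99 e on N7 at the reactant end of the path and then a charge of -0.84 e on N7 at the transition state. C5 shows a charge of -0.33 e on C5 at the reactant end of the path and then a charge of -0.21 e on C5 at the transition state.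

Now the course of the step. The path runs in one stage. Along the path H2-C2 and H2-N7 change together. How far has each bond come? H2-N7 has made 39% of its change in bond order at the transition state; H2-C2 has made 43% of its change in bond order; C5-S8 has made 52% of its change in bond order. The three forming and breaking bonds have made 45% of their change in bond order on average, with a synchronicity of 0.92 at the transition state. The blind forecast that the transition state would be central holds: this is a central transition state.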